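A student asks: when somebody quotes "the barrier" of this azide step, which number do they mean?

Let us take it slowly, and start with the ring of five atoms in which the bonds change, here in the reaction `C[N:6]=[N+:5]=[N-:2].CC(C)O[C:9]1=[CH:7]CCC1>>CC(C)O[C@:9]12CCC[C@H:7]1[N:2]=[N:5][N:6]2C`. N6, N5 and N2 are the three nitrogens of the azide, with the methyl group on N6. C9 and C7 are the two carbons of the double bond in the alkene partner, and C9 also carries the oxygen of the isopropyl ether. Two bonds form, N6-C9 and N2-C7. C9-C7 drops to a single bond, and N6-N5 drops to a single bond. In the product C9 carries the oxygen and N6, C7 carries N2 and a hydrogen, and N2 and N5 are joined by a double bond.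

As drawn, from left to right, this step is a 1,3-dipolar cycloaddition of an azide to an alkene.

So what are we asking? How high is the saddle point on the way to this ring? How far does that number move when the structures stay and the method changes? And how far does it move when the surroundings change?

We need a convention before any number: unless something else is named, an energy here is an electronic energy at ωB97M-V/def2-TZVP on geometries from B3LYP-D3(BJ)/def2-SVP in the gas phase and a barrier is counted from the separated molecules. On that footing, the calculation gives a barrier that comes to 19.2 kcal/mol above the separated molecules, in electronic energy at ωB97M-V/def2-TZVP//B3LYP-D3(BJ)/def2-SVP in the gas phase.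

Now we change the method of calculation. Level after level on the same structures (the saddle point and the minima on both sides, from B3LYP-D3(BJ)/def2-SVP), the barrier in electronic energy above the separated molecules in the gas phase reads 12.0 kcal/mol at B3LYP-D3(BJ)/def2-SVP, 16.8 kcal/mol at PBE0-D3(BJ)/def2-TZVP, 17.7 kcal/mol at ωB97X-D/6-311+G(d,p) and 19.2 kcal/mol at ωB97M-V/def2-TZVP. Taken against the level that supplied the geometries, from B3LYP-D3(BJ)/def2-SVP to PBE0-D3(BJ)/def2-TZVP//B3LYP-D3(BJ)/def2-SVP the barrier, counted from the separated molecules, rises by 4.8 kcal/mol; both barriers are in electronic energy in the gas phase. The same kind of comparison for another method runs like this: from B3LYP-D3(BJ)/def2-SVP to ωB97X-D/6-311+G(d,p)//B3LYP-D3(BJ)/def2-SVP the barrier, counted from the separated molecules, rises by 5.7 kcal/mol; both barriers are in electronic energy in the gas phase. Every one of these numbers describes one and the same saddle point.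

The last thing to vary is the medium, with two continuum models for each of two solvents. Take the first case: the barrier, counted from the separated molecules, rises by 1.3 kcal/mol on the way from the gas phase into a conductor-like polarizable continuum model of acetonitrile, at B3LYP-D3(BJ)/def2-SVP, in electronic energy. With the other model of that solvent, the barrier, counted from the separated molecules, moves by 0.1 kcal/mol on the way from the gas phase into the SMD (solvation model based on density) continuum model of acetonitrile, at B3LYP-D3(BJ)/def2-SVP, in electronic energy: the two values count as about the same. Turning to the second solvent, the barrier, counted from the separated molecules, moves by 0.8 kcal/mol on the way from the gas phase into a conductor-like polarizable continuum model of toluene, at B3LYP-D3(BJ)/def2-SVP, in electronic energy: the two values count as about the same. With its other model, the barrier, counted from the separated molecules, moves by 0.7 kcal/mol on the way from the gas phase into the SMD (solvation model based on density) continuum model of toluene, at B3LYP-D3(BJ)/def2-SVP, in electronic energy: the two values count as about the same.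

That leaves the end of the path, the bicyclic product `CC(C)O[C@]12CCC[C@H]1N=NN2C`. The step has a reaction energy of -22.3 kcal/mol between the minima at the two ends of the path, in electronic energy at B3LYP-D3(BJ)/def2-SVP in the gas phase. The calculation finds a reaction energy of -27.4 kcal/mol between the minima at the two ends of the path, in electronic energy at ωB97M-V/def2-TZVP//B3LYP-D3(BJ)/def2-SVP in the gas phase.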